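`C[CH2:7]/[CH:9]=[N:6]\[C:1](ON)=[CH2:3]`

With an aminooxy group on C1 and an ethyl group on C9, the reaction as drawn is `C[CH2:7]/[CH:9]=[N:6]\[C:1](ON)=[CH2:3]>>C[CH2:7][CH2:3][C:1](ON)=[N+:6]=[CH-:9]`. A class here gathers steps in which the same bonds change; in this step a carbon-carbon bond forms, a carbon-carbon bond breaks, a carbon-nitrogen single bond becomes a double bond and a carbon-carbon double bond becomes a single bond; its fellow members are steps that start from one molecule, from a public data set, recomputed here. Of a structure only the changing bonds, and which of them have an atom in common, decide on membership; 9 non-hydrogen atoms is the largest member's size. The reactant is an open chain whose backbone runs C3, C1, N6, C9. C1 stands inside this backbone with three neighbours: the oxygen of the aminooxy group, the methylene carbon C3, joined to it by a double bond, and N6, joined to it by a single bond. At that end of the backbone, C3 bears two hydrogens. N6 is doubly bonded to C9, an imine carbon that bears one hydrogen and the ethyl group. That group is attached through its methylene carbon, C7, which bears two hydrogens and a methyl group. In the step, the ethyl group passes from one end of the backbone to the other: C7-C9 breaks and C7-C3 forms. C1-C3 drops to a single bond, and C1-N6 rises to a double bond. The product is again an open chain. C1 now bears a propyl group built from C3, C7 and the methyl carbon. N6 stands between two double bonds and bears a formal positive charge. C9 bears a formal negative charge, with one hydrogen as its sole substituent. The two barriers told here count from the minimum at the reactant end of the path; in this class one molecule passes through the saddle point; all at B3LYP-D3(BJ)/def2-SVP, geometries and harmonic frequencies too, as an ideal gas at 298.15 K and 1 atm. A free energy of activation holds more than the electronic barrier: the changes in zero-point energy and thermal enthalpy, and the entropy change times minus the temperature. The electronic barrier of this step, 88.5 kcal/mol, becomes 86.2 kcal/mol in free energy: the correction amounts to -2.3 kcal/mol. The class is counted over 36 steps: their median correction is -2.3 kcal/mol, and four in five of them fall between -3.8 kcal/mol and -0.8 kcal/mol; the step told here lies inside that range. With 2.3 kcal/mol taken off, the electronic barrier met the barrier in free energy within 1.5 kcal/mol in at least four of five counted steps; the same serves for a further step of the class. Checked on this step itself: 86.2 kcal/mol from the rule, 86.2 kcal/mol from the calculation, a distance of 0.0 kcal/mol, inside the margin.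

How often such an estimate holds was counted on some computed cases of the class; for further cases it may hold less often.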